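A: The forecaster could see the structures and the bonds that change, and it could see no computed number. This is the step: `O=C(N/N=C/c1ccccc1[S@:7]([CH2:2][CH:6]=[CH2:1])=[O:5])c1cnc2c(C(F)(F)F)cccc2c1O>>[S:7]([O:5][CH2:1][CH:6]=[CH2:2])c1ccccc1/C=N/NC(c1cnc2c(cccc2c1O)C(F)(F)F)=O`.

B: What can be read off the drawing?

A: In the reactant S7 carries O5, the aryl ring and C2. In the product S7 carries the aryl ring and O5, and O5 carries C1. As drawn, C2-S7 breaks and C1-O5 forms. S7-O5 becomes single, C1-C6 turns into a single bond, and C6-C2 becomes double. The reaction is a [2,3]-sigmatropic shift of an allyl sulfoxide.

B: What height did the forecaster reason toward?

A: The forecaster reasoned that the sulfur-carbon bond would be weak and that the polarised sulfur-oxygen bond would supply a nucleophilic oxygen, so the shift should be easy. A stabilising contact between the sulfoxide oxygen and the hydrazide hydrogen might weaken in the transition state, and that would raise the barrier a little.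

B: And the two bonds that are exchanged?

A: The forecaster pictured sulfur-carbon cleavage ahead of oxygen-carbon formation. It expected C2-S7 to be stretched and the forming C1-O5 to be long compared with its final length.

B: Now the calculation. What stands behind its numbers?

A: The source of the coordinates and energies is OrbMol v2, a neural network potential. Barriers count from the reactant-side minimum, in gas-phase electronic energy.

B: How large is the barrier?

A: The step has a barrier of 23.5 kcal/mol. The blind forecast of 20.0 kcal/mol for the barrier came out 3.5 kcal/mol too low. The path was traced from a single starting conformer.

B: And the two sides of the step, compared with each other?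

A: They differ by a reaction energy of -1.3 kcal/mol, between the minima at either end.

B: On to the geometry. What about the carbon-sulfur bond?

A: The reactant has C2-S7 at 1.84 Å at the reactant end, and the saddle point has C2-S7 measuring 2.42 Å in the transition structure. The guess of 2.35 Å for C2-S7 ended up 0.07 Å too short.

B: What do the bonds in the three-carbon unit and the sulfur-oxygen bond look like at the saddle point?

A: Wiberg bond orders were computed with GFN2-xTB. The saddle point has S7-O5 with a bond order of 1.58 in the transition structure, C6-C2 with a bond order of 1.52 and C1-C6 with a bond order of 1.42.

B: And the bond that breaks and the bond that forms, on the same scale?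

A: There the saddle point has C2-S7 with a bond order of 0.34 and C1-O5 with a bond order of 0.37.

B: That leaves the carbon-oxygen distance.

A: The product has C1-O5 of length 1.44 Å in the path's last minimum, and the saddle point has C1-O5 at 1.97 Å at the saddle. The forecast of 2.10 Å for C1-O5 lay 0.13 Å too long. The potential was trained to match ωB97M-V/def2-TZVPD. A correction fitted to DFT on similar steps lowered the energy of the saddle point by three tenths of a kcal/mol. The gas-phase reaction energy does not settle the direction: in solution an allylic sulfoxide is usually more stable than its sulfenate, though less so with an electron-poor ring on sulfur.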